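The forecaster saw the two drawn structures, the list of bonds that change, the level and the medium, and saw no computed number. The reactant `FC(F)(F)C(F)(F)[CH:3]1[CH:8]=[CH:7][CH:6]=[CH:5]1` is a five-membered carbon ring that holds two double bonds and one saturated carbon, C3. That carbon bears both the pentafluoroethyl group and the hydrogen H3. In the product `FC(F)(F)C(F)(F)[C:3]1=[CH:8][CH:7]=[CH:6][CH2:5]1` the hydrogen sits on the ring neighbour C5, and C3 has joined the diene. Read off the drawings, H3-C3 breaks and H3-C5 forms. C3-C8 rises to a double bond and C7-C6 rises to a double bond. C8-C7 drops to a single bond and C6-C5 drops to a single bond. No other atom changes its partners.

The forecaster pictured a hydrogen shift through a saddle point where H3 bridges C3 and C5 across one edge of the ring. It reasoned that the fluorinated group would be better placed on a trigonal diene carbon than on a saturated one. The product was therefore expected to lie somewhat below the reactant. From the same argument the forecaster inferred that the substituent should pull the barrier slightly under that of the unsubstituted ring. On the geometry, the forecaster argued that the two partial bonds to hydrogen are equivalent in the parent ring, so the bridge here should be close to symmetric. Both partial bonds were expected to be stretched beyond a normal carbon-hydrogen bond. The release of energy should shift the saddle point a little toward the reactant, so the breaking bond was expected to be marginally shorter than the forming one. The transition state as a whole was guessed to be central.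

The geometry comes first. In the optimised reactant the bond to be given up appears as H3-C3 measuring 1.11 Å at the reactant end of the path. The optimised saddle point has H3-C3 measuring 1.31 Å at the transition state. For this breaking bond, the forecast of 1.37 Å for H3-C3 was 0.06 Å too long, which counts as a hit. On the other side of the bridge the calculation finds H3-C5 measuring 1.32 Å. The forecast of 1.41 Å for H3-C5 was 0.09 Å too long, which counts as a hit.

How far each bond has come is a question of bond orders, and here the charges are IAO charges and the bond orders are of Wiberg's kind, in the IAO basis, at B3LYP-D3(BJ)/def2-SVP. The bridging hydrogen carries an H3-C3 bond order of 0.43 at the transition state and an H3-C5 bond order of 0.43. Expressed as progress, H3-C3 has made 52% of its change in bond order, and H3-C5 has made 47% of its change in bond order. Around the ring the computed structure shows a C3-C8 bond order of 1.33, a C8-C7 bond order of 1.47 and a C7-C6 bond order of 1.44. As to where the saddle point lies on the path, the blind forecast that the transition state would be central holds: the transition state is central.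

The height of the saddle point remains. For the energies, the level is ωB97M-V/def2-TZVP//B3LYP-D3(BJ)/def2-SVP in the gas phase and the energies are given in electronic energy, unless something else is named; a barrier is counted from the reactant at its lowest located minimum. The climb comes out as a 26.4 kcal/mol barrier in electronic energy above the reactant at its lowest located minimum at ωB97M-V/def2-TZVP//B3LYP-D3(BJ)/def2-SVP in the gas phase. Against this value, the blind forecast of 24.0 kcal/mol for the barrier in electronic energy above the reactant at its lowest located minimum at ωB97M-V/def2-TZVP//B3LYP-D3(BJ)/def2-SVP in the gas phase was 2.4 kcal/mol too low.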